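How do I read this step from its structures, and how far does its barrier depend on the kind of calculation behind it?

The groups at the reacting atoms can be read straight off the reaction as drawn: `Clc1ccc([C:5]#[N+:4][S-:7])cc1.C[C:6](C=O)=[CH2:9]>>C[C@@:6]1(C=O)[S:7][N:4]=[C:5](c2ccc(Cl)cc2)[CH2:9]1`. The step drawn here, read from left to right, is a 1,3-dipolar cycloaddition of a nitrile sulfide to an alkene.

Take the nitrile sulfide `[S-:7][N+:4]#[C:5]c1ccc(Cl)cc1` to begin with. Its three reacting atoms form a chain that runs C5, N4, S7. C5 bears a benzene ring, and that ring carries a chlorine atom in the para position. C5 is joined to N4 by a triple bond. N4 bears the formal positive charge, while S7, at the end of the chain, bears the formal negative charge and carries no other group.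

Now the alkene `[CH2:9]=[C:6](C)C=O`. Its double bond joins C6 and C9. C6 carries a methyl group and a formyl group, and no hydrogen. C9 is a methylene end, with two hydrogens and no other group.

Which bonds must change? Two bonds form. C5-C9 forms between the carbon that bears the chlorophenyl ring and the methylene end, and S7-C6 forms between the sulfur end and the carbon that bears the methyl and formyl groups. C9-C6 drops to a single bond, and C5-N4, a triple bond as drawn, appears as a double bond in the product.

That product, `C[C@:6]1(C=O)[CH2:9][C:5](c2ccc(Cl)cc2)=[N:4][S:7]1`, has a new five-membered ring and carries no formal charges. In it, C6 bears sulfur, the ring methylene, the methyl group and the formyl group, and C5 keeps the chlorophenyl ring.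

Counted from the separated molecules: electronic energies, gas phase, geometries from B3LYP-D3(BJ)/def2-SVP throughout. +3.1 kcal/mol: by so much this step's barrier moves from B3LYP-D3(BJ)/def2-SVP, 2.8 kcal/mol, to B3LYP-D3(BJ)/def2-TZVP, 5.9 kcal/mol. Its class, 453 steps computed alike, has a median of +3.0 kcal/mol for that change, with eight of ten from +2.2 kcal/mol to +4.1 kcal/mol: this step lies inside that span. A next step of this class computed alike: its barrier at B3LYP-D3(BJ)/def2-SVP plus the class's median, give or take 1.1 kcal/mol, is what to expect at B3LYP-D3(BJ)/def2-TZVP: it held in eight of ten or more of these steps. Tried on this step: 5.8 kcal/mol expected, 5.9 kcal/mol found at B3LYP-D3(BJ)/def2-TZVP: off by 0.1 kcal/mol, inside the allowance.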